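`Br[C:8]#[N+:7][O-:9].C[C:3](C)=[S:6]`

A bromine atom sits on C8 of the nitrile oxide `Br[C:8]#[N+:7][O-:9]`, where C8 is triply bonded to N7, and N7, with its formal positive charge, carries O9 with its formal negative charge. Two methyl groups sit on C3 of the thioketone `C[C:3](C)=[S:6]`, whose C3 is doubly bonded to S6. The two ends of the nitrile oxide, C8 and O9, meet the two ends of the thiocarbonyl group, S6 and C3. C8-S6 forms at one end and O9-C3 forms at the other; no drawn bond breaks. C8-N7 drops to a double bond, S6-C3 drops to a single bond, and the formal charges on N7 and O9 disappear. The product `C[C:3]1(C)[O:9][N:7]=[C:8](Br)[S:6]1` has a new five-membered ring, in which C3 now bears O9 and S6, and C8 now bears S6 beside N7.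

This reaction's class has a card (the numbers of one class's reactions, counted together), which rests on 34 reactions of our own computing; each is, as drawn, a 1,3-dipolar cycloaddition of a nitrile oxide to a thiocarbonyl group; all of them pair a nitrile oxide with thioformaldehyde, a thioaldehyde whose thioformyl group stands on a saturated carbon or an aromatic ring, or a thioketone; each holds 5 to 10 non-hydrogen atoms in all. Measured from the separated molecules, every barrier here is an electronic energy at ωB97M-V/def2-TZVP//B3LYP-D3(BJ)/def2-SVP in the gas phase. The card's median barrier is 2.5 kcal/mol, and eight of ten of its barriers lie between 0.9 kcal/mol and 5.2 kcal/mol. The card's test on itself: each member is left out in turn and given the median of the others; the mean absolute error is 1.2 kcal/mol, and 79% of the estimates lie within two kcal/mol. Without this reaction in the count the card's median, its estimate, is 2.5 kcal/mol. Computed, this reaction's barrier comes to 3.1 kcal/mol. Against the card's middle eight tenths this barrier lies inside the span. At 0.6 kcal/mol too low, the estimate's miss is smaller than the card's mean error of 1.2 kcal/mol. At the saddle point, C8-S6: between 2.45 Å and 2.55 Å in eight of ten of the card's reactions, 2.49 Å by the card's estimate, 2.52 Å in the calculation; O9-C3: between 2.28 Å and 2.46 Å in eight of ten of the card's reactions, 2.36 Å by the card's estimate, 2.41 Å in the calculation.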